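Here is today's step, as drawn: `C[C@H]1[NH:6][C@H:8]1CC=O>>C[C@H]1[NH2+:6][C-:8]1CC=O`. What changes in this step is this: a hydrogen-nitrogen bond forms and a carbon-hydrogen bond breaks; the class of this step holds steps that start from one molecule, taken from two public data sets and computed anew, that share one pattern of such changes with it. Of a structure only the changing bonds, and which of them have an atom in common, decide on membership; 9 non-hydrogen atoms is the largest member's size.

Which bonds have to be made and broken? N6-H8 forms and C8-H8 breaks, in the same step, and H8 is the atom that the two bonds have in common. What is the reactant? You are looking at one neutral molecule built on a three-membered ring of one nitrogen and two carbons, with no formal charge on any atom. Now read the ring atoms one by one. N6 is the ring nitrogen; it carries one hydrogen of its own and is bonded to both ring carbons. C8 is the ring carbon that holds H8, and it also bears a side chain: a methylene group joined to an aldehyde group. The other ring carbon bears a methyl group and a hydrogen. And what is new in the product? N6 now bears two hydrogens, the former H8 among them, and a formal positive charge. C8 now has no hydrogen, bears a formal negative charge, and has lost the stereo mark it carries in the reactant. The product as drawn is neutral overall, its two opposite formal charges standing on neighbouring ring atoms.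

In this class one molecule passes through the saddle point; level, geometries and harmonic frequencies: B3LYP-D3(BJ)/def2-SVP; an ideal gas, 298.15 K, 1 atm; barriers count from the minimum at the reactant end of the path. To the electronic barrier are added the changes in zero-point energy and thermal enthalpy and the entropy term, which is minus the temperature times the change in entropy. This step has an electronic barrier of 79.0 kcal/mol; in free energy it stands at 76.0 kcal/mol: a correction of -3.0 kcal/mol. -3.7 kcal/mol is the median correction over 197 of the class's steps, and -4.4 kcal/mol to -3.0 kcal/mol holds four in five of them; the step told here lies at the upper end of that range. On a further step of the class take 3.7 kcal/mol off the electronic barrier and keep a margin of 0.7 kcal/mol: that held in at least four of five counted steps. Here: 79.0 kcal/mol less 3.7 kcal/mol leaves 75.3 kcal/mol, against 76.0 kcal/mol computed: 0.7 kcal/mol apart, inside the margin.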